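`CC(=O)O[C@@H]1C[C@@:6]2(C)[N:4]=[CH:7][C@@H:8]1[N:9]=[N:1]2`

C6, one bridgehead of the bicyclic reactant, carries a methyl group and is bonded to N1, N4 and a ring methylene carbon. C8, the other bridgehead, carries one hydrogen and is bonded to N9, C7 and a ring carbon that bears an acetate ester group through the ester's single-bonded oxygen. The methyl group therefore stands directly on a reacting carbon, and the ester group stands one atom away from the other. Three two-atom bridges run between C6 and C8: N1 and N9, joined by a double bond; N4 and C7, also joined by a double bond; and the link made up of the methylene carbon and the ester-bearing carbon. Any two of these bridges close a six-membered ring with the bridgeheads.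

The reaction as drawn is `CC(=O)O[C@@H]1C[C@@:6]2(C)[N:4]=[CH:7][C@@H:8]1[N:9]=[N:1]2>>CC(=O)O[C@@H]1C[C:6](C)=[N:4][CH:7]=[CH:8]1.[N:9]#[N:1]`. As drawn, from left to right, this step is a retro-Diels-Alder loss of dinitrogen from the bicyclic adduct of an azine and an alkene.

Comparing the two sides gives the bookkeeping. C6-N1 and N9-C8 break, so the nitrogen pair leaves as dinitrogen, and N1-N9 rises to a triple bond. The ring that stays holds six atoms: C6, N4, C7, C8, the ester-bearing carbon and the methylene carbon. In it, C6-N4 rises to a double bond, C7-N4 drops to a single bond and C8-C7 rises to a double bond. The two new double bonds lie on either side of the single bond between N4 and C7. C6 keeps its methyl group, and the ester group stays on its carbon.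

The changing bonds can be followed by length and by bond order. By bond order is meant the Wiberg bond order in the IAO basis, by charge the IAO charge. Three things remain open in the drawing. How high is the barrier to losing the nitrogen pair? Where on the path does the transition state lie? Do C6-N1 and N9-C8 change together, or does one go first?

Following the path from the reactant end to the product end answers these. What follows is electronic energy at B3LYP-D3(BJ)/def2-SVP in the gas phase wherever nothing else is named, with each barrier counted from the minimum at the reactant end of the path. The two bonds to look at are those that tie the nitrogen pair to the bridgeheads, C6-N1 and N9-C8. 1% into the stretch of the path in which the bonds change, the electronic energy at B3LYP-D3(BJ)/def2-SVP in the gas phase stands at 1.2 kcal/mol above the minimum at the reactant end of the path; C6-N1 is 1.58 Å long (bond order 0.86), N9-C8 is 1.57 Å long (0.87).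

The next place to look is the top of the climb. The transition state comes at 26% of the stretch of the path in which the bonds change. Judged by how far the bond changes have come, the transition state is early. The climb to that point comes out as a barrier of 6.3 kcal/mol in electronic energy above the minimum at the reactant end of the path at B3LYP-D3(BJ)/def2-SVP in the gas phase. Beside it stands a barrier of 9.8 kcal/mol in electronic energy above the minimum at the reactant end of the path at ωB97M-V/def2-TZVP//B3LYP-D3(BJ)/def2-SVP in the gas phase.

The remaining question concerns the timing of the two breaking bonds. Along the path N9-C8 and C6-N1 change together, and N9-C8 and C6-N1 are about equally far along at the transition state.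

Past the transition state, the same two distances are the ones to read. 73% into the stretch of the path in which the bonds change, the electronic energy at B3LYP-D3(BJ)/def2-SVP in the gas phase stands at 13.6 kcal/mol below the minimum at the reactant end of the path; C6-N1 is 2.25 Å long (bond order 0.11), N9-C8 is 2.30 Å long (0.12). At 73% of that stretch the path is not yet at its end: the energy there lies 23.6 kcal/mol above the minimum at the product end of the path. The calculation gives a -37.2 kcal/mol reaction energy in electronic energy between the minima at the two ends of the path at B3LYP-D3(BJ)/def2-SVP in the gas phase.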